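Which bonds are made and broken in `Cl[C:9](=[CH2:3])[CH:4]=[O:5].C1CO[CH:8]=[CH:1]C1>>Cl[C:9]1=[CH:4][O:5][C@@H:1]2CCCO[C@@H:8]2[CH2:3]1`, and what barrier does the step carry?

The step drawn here, read from left to right, is a hetero-Diels-Alder reaction of a heterodiene with an alkene.

Two bonds have to be made, C3-C8 and O5-C1. Nothing is broken outright: C3-C9, C4-O5 and C8-C1 each drop to a single bond, and C9-C4 rises to a double bond. The heterodiene `[CH2:3]=[C:9](Cl)[CH:4]=[O:5]` is an unsaturated aldehyde: O5 is the carbonyl oxygen on C4, which carries one hydrogen and is joined to C9. C9 bears the chlorine and holds C3, a methylene end, by a double bond. The alkene `[CH:1]1=[CH:8]OCCC1` is a cyclic enol ether with a six-membered ring. Its double bond joins C8 and C1, two ring carbons with one hydrogen each: C8 bears the ring oxygen, and C1 bears a ring methylene group. At the saddle point the reacting atoms form a ring of six atoms, and the shape is endo. The product `Cl[C:9]1=[CH:4][O:5][C@@H:1]2CCCO[C@@H:8]2[CH2:3]1` has a new six-membered ring, fused to the old one at C8-C1: O5 now sits on C1, and C3, now a methylene link, sits on C8.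

B3LYP-D3(BJ)/def2-SVP for energies, geometries and harmonic frequencies alike, ideal gases at 298.15 K and 1 atm each; in this class two molecules meet at the saddle point, and barriers count from the separated molecules. A Gibbs free energy of activation adds to the electronic barrier the changes in zero-point energy, thermal enthalpy and, times minus the temperature, entropy. This step's barrier: 20.6 kcal/mol in electronic energy, 35.0 kcal/mol in free energy; the correction is +14.4 kcal/mol. At the saddle point the two partners travel and tumble as one body; the free motion that is lost shows in the entropy term, +13.6 kcal/mol by itself. 153 of this class's steps give a median correction of +14.6 kcal/mol; their middle four fifths span +13.8 kcal/mol to +15.5 kcal/mol; the step told here lies inside that range. On a further step of the class add 14.6 kcal/mol to the electronic barrier and keep a margin of 0.9 kcal/mol: that held in at least four of five counted steps. Applied here the rule yields 35.2 kcal/mol, the calculation 35.0 kcal/mol; that leaves 0.2 kcal/mol, which is inside the margin. On the same geometries the more reliable ωB97M-V/def2-TZVP gives this step an electronic barrier of 28.4 kcal/mol.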